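The bonds to make between `O=[C:1]=[CH2:2]` and `FC[C:8]#[CH:4]` join C1 and C2 of the one molecule to C4 and C8 of the other. Nothing has to break outright: C2-C1 drops to a single bond, and C4-C8 goes from a triple bond to a double bond as drawn. C1 is the carbonyl carbon and C2 the methylene end. C8 carries the fluoromethyl group, and C4 carries only a hydrogen. A chemist sketching this on a pad has two new bonds to draw and two ways to pair the ends.

On one path the unsubstituted carbon C4 goes to the carbonyl carbon, and the new bonds are C1-C4 and C2-C8, as in `O=[C:1]=[CH2:2].FC[C:8]#[CH:4]>>O=[C:1]1[CH2:2][C:8](CF)=[CH:4]1`. On the other path the substituted carbon C8 goes to the carbonyl carbon, and the new bonds are C1-C8 and C2-C4, as in `O=[C:1]=[CH2:2].FC[C:8]#[CH:4]>>O=[C:1]1[CH2:2][CH:4]=[C:8]1CF`. Each of `O=[C:1]1[CH:4]=[C:8](CF)[CH2:2]1` and `O=[C:1]1[CH2:2][CH:4]=[C:8]1CF` is a four-membered ring. The ring atoms are C1, C2, C4 and C8 in both products, but they run in a different order round the ring: C1, C2, C8, C4 on the one path and C1, C2, C4, C8 on the other. The carbon with the fluoromethyl group is bonded to the methylene carbon in the one product and to the carbonyl carbon in the other.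

The drawing alone gives no heights, and several things are open. How far have the new bonds come at each transition state, and does one of them run ahead of its partner? How high is the barrier on each path? Do the two rings differ in energy?

Both saddle points can be read the same way: two distances, then how far the bond orders have moved. Here, by bond order is meant the Wiberg bond order in the IAO basis, at B3LYP-D3(BJ)/def2-SVP. Take the path that brings C4 to the carbonyl carbon. Its optimised saddle point shows C2-C8 at 2.54 Å and C1-C4 at 1.71 Å at the transition state of the unsubstituted carbon to carbonyl carbon path. How far have these bonds come? On average the two forming bonds stand at 42% of their change in bond order. The other path, with C8 at the carbonyl carbon, has C2-C4 at 2.51 Å and C1-C8 at 1.70 Å at the transition state of the substituted carbon to carbonyl carbon path. And how far have the bonds come there? On average the two forming bonds stand at 45% of their change in bond order.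

Now the heights. Unless something else is named, an energy here is an electronic energy at ωB97M-V/def2-TZVP on geometries from B3LYP-D3(BJ)/def2-SVP in the gas phase, and a barrier is counted from the separated molecules. In the calculation, each path has its barrier: the barrier in electronic energy above the separated molecules at ωB97M-V/def2-TZVP//B3LYP-D3(BJ)/def2-SVP in the gas phase on the substituted carbon to carbonyl carbon path, 31.5 kcal/mol, and that on the unsubstituted carbon to carbonyl carbon path, 31.0 kcal/mol, are about the same. Set as a gap, the barrier in electronic energy above the separated molecules at ωB97M-V/def2-TZVP//B3LYP-D3(BJ)/def2-SVP in the gas phase of the unsubstituted carbon to carbonyl carbon path and that of the substituted carbon to carbonyl carbon path lie 0.5 kcal/mol apart, which counts as about the same. For the choice between the two rings, the unsubstituted carbon to carbonyl carbon path and the substituted carbon to carbonyl carbon path lie too close to name a winner.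

Where do the two transition states stand side by side? The mean share of their change in bond order that the two forming bonds have made at the transition state of the substituted carbon to carbonyl carbon path, 45%, and that at the transition state of the unsubstituted carbon to carbonyl carbon path, 42%, are about the same. And the synchronicity? The synchronicity at the transition state of the unsubstituted carbon to carbonyl carbon path, 0.61, is smaller than that at the transition state of the substituted carbon to carbonyl carbon path, 0.67.

Which of the two new bonds has come further on the path that brings C4 to the carbonyl carbon? C1-C4 is further along than C2-C8 at the transition state of the unsubstituted carbon to carbonyl carbon path. The distances stand beside that: C2-C8 at the transition state of the unsubstituted carbon to carbonyl carbon path, 2.54 Å, is longer than C1-C4, 1.71 Å. And on the path that brings C8 to the carbonyl carbon? C1-C8 is further along than C2-C4 at the transition state of the substituted carbon to carbonyl carbon path. Here too the distances stand beside it: C2-C4 at the transition state of the substituted carbon to carbonyl carbon path, 2.51 Å, is longer than C1-C8, 1.70 Å. Where does each transition state lie along its path? The transition state is central in both paths.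

Next come the two rings themselves: the reaction energy in electronic energy between the separate, relaxed molecules of the two sides at ωB97M-V/def2-TZVP//B3LYP-D3(BJ)/def2-SVP in the gas phase on the unsubstituted carbon to carbonyl carbon path, -40.9 kcal/mol, is lower than that on the substituted carbon to carbonyl carbon path, -39.8 kcal/mol. One more look at the two barriers: the barrier in electronic energy above the separated molecules at B3LYP-D3(BJ)/def2-SVP in the gas phase on the substituted carbon to carbonyl carbon path, 24.7 kcal/mol, and that on the unsubstituted carbon to carbonyl carbon path, 24.2 kcal/mol, are about the same.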